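Which bonds have to be made and which given up in `C/[N:3]=[N+:5](\C)[N-:9]C(=O)C(F)(F)F.C/[CH:6]=[CH:7]/CC#N>>C[N:3]1[N:5](C)[N:9](C(=O)C(F)(F)F)[C@H:7](CC#N)[C@H:6]1C`?

As drawn, from left to right, this step is a 1,3-dipolar cycloaddition of an azimine to an alkene.

Two bonds form, N3-C6 and N9-C7. N3-N5 drops to a single bond, and C6-C7 drops to a single bond. No bond breaks.

What does the azimine bring? It is an open chain of three nitrogen atoms, N3, N5 and N9. N3 bears a methyl group and is joined to N5 by the double bond. N5 carries the formal positive charge and a methyl group of its own, and a single bond links it to N9. N9 carries the formal negative charge and the trifluoroacetyl group, whose carbonyl carbon is bonded directly to N9.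

What does the alkene bring? Its double bond joins C6 to C7 and is drawn trans. C6 bears a methyl group and one hydrogen. C7 bears a cyanomethyl group and one hydrogen, with a methylene carbon between C7 and the cyano group.

Which end meets which? N3, the methyl-bearing end of the azimine, bonds to C6, the methyl-bearing carbon of the alkene. N9, the acylated end, bonds to C7, the carbon with the cyanomethyl group. Neither new bond reaches N5. The saddle point of this step has the endo shape.

What is new in the product? A five-membered ring now holds three nitrogen atoms in a row and two carbon atoms, and no formal charge remains. N3 now bears C6 beside its methyl group and N5, and N9 bears C7 beside its trifluoroacetyl group and N5. C6 and C7 are drawn as stereocentres.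

The geometries come from B3LYP-D3(BJ)/def2-SVP; the barriers, electronic energies in the gas phase, count from the separated molecules. At B3LYP-D3(BJ)/def2-SVP this step's barrier is 5.3 kcal/mol, at B3LYP-D3(BJ)/def2-TZVP 13.1 kcal/mol: a move by +7.8 kcal/mol. Of its class 154 steps are computed alike: for them that move has a median of +6.4 kcal/mol, and eight of ten lie between +4.5 kcal/mol and +7.8 kcal/mol: this step lies at the upper edge of that span. The barrier at B3LYP-D3(BJ)/def2-SVP with the class's median added came within 1.9 kcal/mol of the barrier at B3LYP-D3(BJ)/def2-TZVP in eight of ten or more of these steps: allow for as much on a next step of the class. Tried on this step: 11.7 kcal/mol expected, 13.1 kcal/mol found at B3LYP-D3(BJ)/def2-TZVP: off by 1.4 kcal/mol, inside the allowance.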